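How far along its path does the saddle point of this step lie, and where does that stand among steps of its kind?

Let us begin at the reactant end of the path, before any bond has started to change. The reaction as drawn is `COC[C@H:9](C)[CH2:6][O:8][C:7](SC)=[S:2]>>COC[C:9](C)=[CH2:6].CS[C:7](=[O:8])[SH:2]`. On the left stands one molecule, the xanthate `COC[C@H](C)COC(=S)SC`; on the right stand two, the alkene `C=C(C)COC` and the dithiocarbonate `CSC(=O)S`. As drawn, from left to right, this step is a Chugaev elimination.

Take the reactant atom by atom. C9 is a stereocentre as drawn, and it carries four different groups: H9, a methyl group, a methoxymethyl group and C6. C6 is a methylene carbon, and its remaining partner is O8. O8 is the oxygen that links this chain to C7. C7 is the thiocarbonyl carbon: it holds O8, the doubly bonded sulfur S2 and a methylthio group. So the reacting atoms are joined in one chain, from H9 on C9 through C6, O8 and C7 out to S2, and S2 is the terminal atom of that chain.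

Now follow the changes. One new bond appears: H9-S2 forms. Two bonds are lost: H9-C9 breaks and C6-O8 breaks. Three others change their order. C9-C6 rises to a double bond, O8-C7 rises to a double bond, and C7-S2 drops to a single bond.

Look at what this leaves at each atom. H9 leaves C9 and ends on S2. C9 ends as an alkene carbon with its methyl and methoxymethyl groups still attached, and the stereocentre is gone. C6 ends as a terminal methylene. C7 keeps its methylthio group, and it now holds O8 as a carbonyl oxygen and S2 as a thiol sulfur bearing the former H9. The methyl group and the methoxymethyl group on C9 and the methylthio group on C7 keep all their own bonds as drawn: they stand beside the reacting atoms, outside the list of changes. At the saddle point the reacting atoms H9, S2, C7, O8, C6 and C9 form a ring of six atoms.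

A bond's progress is the share made of its change in Wiberg bond order from end to end of the path; the energies, electronic, in the gas phase, at B3LYP-D3(BJ)/def2-SVP, count from the minimum at the reactant end of the path. 39.8 kcal/mol up to the saddle point, +7.5 kcal/mol from end to end of the path. The saddle point in numbers: H9-S2 1.82 Å (bond order 0.30), H9-C9 1.22 Å (bond order 0.58) and C6-O8 2.03 Å (bond order 0.35). There the three forming and breaking bonds have come 43% of their way on the mean; in its class, 61 steps computed alike, the median is 45% and eight of ten lie between 40% and 51%: this step lies inside that span. Of these steps the half with a reaction energy of +3.3 kcal/mol or under has its saddle points at a median of 42%, the other half at 48%: in this class the bonds have come less far at the saddle points of the steps with the lower reaction energies; this step is of the half with the higher reaction energies. Three classes computed alike, in the order of their median reaction energies, each with that median and with the median of how far the bonds have come at its saddle points: 88 steps of the kind an allylboration of an aldehyde: -35.9 kcal/mol, 38%; 39 steps of the kind a 1,3-dipolar cycloaddition of a nitrone to an imine: -12.6 kcal/mol, 44%; this step's own class, 61 steps: +3.3 kcal/mol, 45%. Within 6 points of the median of this step's class: there lie eight of ten or more of its steps, and so much a next step of the class has to allow for; less far the lower that next step's reaction energy.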